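Student: In this step, which of the bonds moves at which point of the path, and how high is the climb?

Let us start with what is drawn. The reactant is `C/[C:5](N)=[C:1](\N)C[C:4](=O)[OH:3]`. C1 and C5 are joined by a double bond, and each of them carries an amino group; C5 also carries a methyl group. From C1 a methylene group leads to C4, the carbon of the carboxylic acid, which holds a carbonyl oxygen and the hydroxyl oxygen O3. The product is `C[C:5](N)([OH:3])[C:1]1(N)C[C:4]1=O`. Comparing the two drawings, C4-C1 forms, and with the methylene carbon between them a ring of three carbons closes. C4-O3 breaks, and C5-O3 forms, so the hydroxyl group ends on C5. C1-C5 drops to a single bond. The reacting atoms C1, C4, O3 and C5 make a ring of four atoms at the transition state.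

What would one expect from the drawings alone? A forecaster reasoned that the amino group on C1 makes this carbon nucleophilic enough to attack C4 (a mistake, since it is the amino group on C5 that makes C1 nucleophilic), and that this attack should lead the motion. It reasoned that positive charge would then pile up on C5, where the second amino group would stabilise it. The hydroxyl group was expected to leave C4 and swing over to C5 only after that. The forecaster therefore pictured a path in two stages, ring closure and then migration of the hydroxyl group. The forecaster argued that the product with its carbonyl carbon inside a three-membered ring should lie high in energy, so the transition state should be late. For the barrier, the forecaster judged that the acid carbon would be a poor electrophile, that the tether would have to close a very small ring, and that the hydroxyl group would have to travel with no base to help. It expected a demanding climb on these counts and named a figure.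

Now we walk along the path. Two conventions are needed. For the energies, unless something else is named, an energy here is an electronic energy at B3LYP-D3(BJ)/def2-SVP in the gas phase, and a barrier is counted from the minimum at the reactant end of the path. For the bonds, by bond order is meant the Wiberg bond order in the IAO basis, by charge the IAO charge.

Look at the start of the stretch and ask where the three pairs of atoms stand: at 1% of the stretch of the path in which the bonds change the electronic energy at B3LYP-D3(BJ)/def2-SVP in the gas phase is 30.4 kcal/mol above the minimum at the reactant end of the path, with C4-C1 at 2.18 Å (bond order 0.09), C5-O3 at 2.65 Å (0.01), C4-O3 at 1.39 Å (0.98).

The next thing to look at is the top of the path, with the same three bonds in view. Where does it lie? In the calculation, the transition state comes at 60% of the stretch of the path in which the bonds change. There, at 60% of the stretch of the path in which the bonds change the electronic energy at B3LYP-D3(BJ)/def2-SVP in the gas phase is 77.7 kcal/mol above the minimum at the reactant end of the path, with C4-C1 at 1.56 Å (bond order 0.76), C5-O3 at 1.97 Å (0.35), C4-O3 at 1.71 Å (0.53).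

On the position of this point: the blind forecast that the transition state would be late does not hold: judged by how far the bond changes have come, the transition state is central.

Do the bonds change one after the other? For the carbon-carbon bond, the calculation gives that C4-C1 reaches half of its change at 40% of the stretch of the path in which the bonds change. For the two carbon-oxygen bonds, C4-O3 reaches half of its change at 60% of that stretch, and C5-O3 reaches half of its change at 66% of that stretch. On the sequence: the blind forecast that C4-C1 would change before C4-O3 along the path holds: along the path C4-C1 changes before C4-O3. On the shape of the path: the forecast that the path would run in two stages does not hold: along the path the bonds change in one stage.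

That leaves the height. The calculation gives a barrier of 77.7 kcal/mol in electronic energy above the minimum at the reactant end of the path at B3LYP-D3(BJ)/def2-SVP in the gas phase. On the same geometries the second method gives a barrier of 77.3 kcal/mol in electronic energy above the minimum at the reactant end of the path at ωB97M-V/def2-TZVP//B3LYP-D3(BJ)/def2-SVP in the gas phase. As for the figure named beforehand, the blind forecast of 55.0 kcal/mol for the barrier in electronic energy above the minimum at the reactant end of the path at B3LYP-D3(BJ)/def2-SVP in the gas phase came out 22.7 kcal/mol too low.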